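`Br[C:5]#[N+:7][O-:3].COC(=O)[C:4](CO)=[CH2:9]`

Notes to self, on what "the barrier" means for this cycloaddition. The bonds change within a ring of five atoms: O3, N7, C5, C4 and C9. Three of them come from `Br[C:5]#[N+:7][O-:3]`, where O3 carries the formal negative charge, N7 the positive one, and C5 bears the bromine. The other two are the alkene carbons of `COC(=O)[C:4](CO)=[CH2:9]`: C4 holds the ester group and the hydroxymethyl group, C9 is the methylene end. Two bonds form. C5-C4 forms, and O3-C9 forms. The triple bond C5-N7 drops to a double bond, and C4-C9 drops to a single bond. That leaves `COC(=O)[C@@:4]1(CO)[C:5](Br)=[N:7][O:3][CH2:9]1`, with C4 now a quaternary stereocentre. At the saddle point the ester carbonyl group is s-trans to the reacting C4-C9 double bond.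

Questions to keep apart. How high is the saddle point? Counted from where? And what does the number become when the same geometries are handed to another level?

Convention before any number: unless something else is named, an energy here is an electronic energy at ωB97M-V/def2-TZVP on geometries from B3LYP-D3(BJ)/def2-SVP in the gas phase, and a barrier is counted from the separated molecules.

On that convention the saddle point gives a barrier of 8.3 kcal/mol in electronic energy above the separated molecules at ωB97M-V/def2-TZVP//B3LYP-D3(BJ)/def2-SVP in the gas phase.

Now the starting point of the count. The two partners can meet in a complex on the way to the saddle point, and that complex is a zero of its own. From there the same saddle point shows a barrier of 13.9 kcal/mol in electronic energy above the complex of the two partners at ωB97M-V/def2-TZVP//B3LYP-D3(BJ)/def2-SVP in the gas phase. How far apart do the two zeros lie at the level of the geometries? There, counted from the complex of the two partners the barrier in electronic energy at B3LYP-D3(BJ)/def2-SVP in the gas phase is 8.0 kcal/mol higher than counted from the separated molecules. Keep basis-set superposition in mind: with a double-zeta basis, partners that sit close use each other's basis functions, so the complex and the saddle point both come out a few kcal/mol too low relative to the separated molecules.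

Now the level of theory, geometries untouched. Side by side: with the saddle point and the minima on both sides kept as optimised at B3LYP-D3(BJ)/def2-SVP, the barrier in electronic energy above the separated molecules in the gas phase comes to 2.7 kcal/mol at B3LYP-D3(BJ)/def2-SVP, 6.2 kcal/mol at M06-2X/6-31G(d), 11.6 kcal/mol at M06-2X/def2-TZVP, 3.4 kcal/mol at PBE0-D3(BJ)/def2-SVP and 8.3 kcal/mol at ωB97M-V/def2-TZVP. The shifts against the geometry's own level come one at a time. To start, going from B3LYP-D3(BJ)/def2-SVP to PBE0-D3(BJ)/def2-SVP//B3LYP-D3(BJ)/def2-SVP, in electronic energy in the gas phase, moves the barrier, counted from the separated molecules, by 0.6 kcal/mol, which counts as about the same. Next, going from B3LYP-D3(BJ)/def2-SVP to M06-2X/6-31G(d)//B3LYP-D3(BJ)/def2-SVP, in electronic energy in the gas phase, raises the barrier, counted from the separated molecules, by 3.5 kcal/mol. Finally, going from B3LYP-D3(BJ)/def2-SVP to M06-2X/def2-TZVP//B3LYP-D3(BJ)/def2-SVP, in electronic energy in the gas phase, raises the barrier, counted from the separated molecules, by 8.9 kcal/mol.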